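On the dienophile `C[C:1](C=O)=[CH2:8]`, C1 carries a methyl group and a formyl group, and its neighbour C8 is a plain methylene end. On the diene `CO[C:7]([CH:4]=[CH2:2])=[CH2:6]`, a methoxy group sits on C7. The partner diene `C[C:7]([CH:4]=[CH2:2])=[CH2:6]` has a methyl group in that place and is otherwise the same.

The reaction as drawn for the methoxy member is `CO[C:7]([CH:4]=[CH2:2])=[CH2:6].C[C:1](C=O)=[CH2:8]>>CO[C:7]1=[CH:4][CH2:2][CH2:8][C@@:1](C)(C=O)[CH2:6]1`. Two bonds form, C2-C8 and C6-C1, and a ring of six atoms closes. C4-C7 rises to a double bond. C2-C4 drops to a single bond, C7-C6 drops to a single bond and C8-C1 drops to a single bond. The varied group stands on C7, which gains no new bond to the dienophile. It is bonded to C6, which gains one.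

What would the swap of one group for the other do? The forecaster reasoned that the lone pair of the methoxy group would conjugate with the diene and concentrate electron density on C6. That carbon must reach C1, and the forecaster thought this density would help it do so. It judged the methyl group a weak donor by comparison. A stronger donor should narrow the orbital gap to the dienophile and lower the barrier. The forecaster concluded that the methoxy member would have the lower barrier, and it guessed a figure for the gap between the two.

Unless something else is named, an energy here is an electronic energy at ωB97M-V/def2-TZVP on geometries from B3LYP-D3(BJ)/def2-SVP in the gas phase and a barrier is counted from the separated molecules. On the direction of the effect, the blind forecast that the methoxy member would have the lower barrier does not hold: the barrier in electronic energy above the separated molecules at ωB97M-V/def2-TZVP//B3LYP-D3(BJ)/def2-SVP in the gas phase for the methoxy member, 21.2 kcal/mol, is higher than that for the methyl member, 19.3 kcal/mol. The blind forecast of 3.0 kcal/mol for the gap by which the methoxy member would lie below the other, both barriers taken in electronic energy above the separated molecules at ωB97M-V/def2-TZVP//B3LYP-D3(BJ)/def2-SVP in the gas phase, came out 4.9 kcal/mol too large. Across the pair, the barrier in electronic energy above the separated molecules at ωB97M-V/def2-TZVP//B3LYP-D3(BJ)/def2-SVP in the gas phase of the methoxy member lies 1.9 kcal/mol above that of the methyl member.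

The next question concerns the bonds themselves. The charges are IAO charges and the bond orders are of Wiberg's kind, in the IAO basis, at B3LYP-D3(BJ)/def2-SVP. The bond beside the varied group is C6-C1, with C2-C8 at the other end of the diene. How do these two stand against each other? At the transition state of the methoxy member, C2-C8 is further along than C6-C1; at the transition state of the methyl member, C2-C8 is further along than C6-C1. Along the path, the transition state is early in both members. The two members are about the same in the share of its change in bond order that C2-C8 has made, the share of its change in bond order that C6-C1 has made, the charge on C2, the charge on C8 and the charge on C1, all at the transition state.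

Where does each reaction end? Each gives a ring with the varied group still on C7: `COC1=CCC[C@@](C)(C=O)C1` and `CC1=CCC[C@@](C)(C=O)C1`. The reaction energy in electronic energy between the separate, relaxed molecules of the two sides at ωB97M-V/def2-TZVP//B3LYP-D3(BJ)/def2-SVP in the gas phase for the methyl member, -43.5 kcal/mol, and that for the methoxy member, -43.4 kcal/mol, are about the same.

Does the method behind the geometries give the same order of barriers? The barrier in electronic energy above the separated molecules at B3LYP-D3(BJ)/def2-SVP in the gas phase for the methoxy member, 13.3 kcal/mol, is higher than that for the methyl member, 11.4 kcal/mol.

One reacting carbon is left to look at, C6, the neighbour of C7. The charge on C6 at the transition state of the methoxy member, -0.35 e, is more negative than that at the transition state of the methyl member, -0.28 e.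

Does the charge on C6 at the transition state go along with the barrier in this pair?

In this pair the lower barrier in electronic energy above the separated molecules at ωB97M-V/def2-TZVP//B3LYP-D3(BJ)/def2-SVP in the gas phase goes with the less negative charge on C6 at the transition state.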